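Take `CC(C)/[CH:3]=[S+:7]/[O-:4].C[C:8]#[C:5]CO>>CC(C)[C@@H:3]1[S:7][O:4][C:5](CO)=[C:8]1C` and read off the bonds: C3-C8 forms and O4-C5 forms, while C3-S7 drops to a single bond and C8-C5, drawn triple on the left, ends as a double bond. Look at how the atoms pair up. C3 and O4 are the two ends of the chain C3, S7, O4. C8 and C5 are the two ends of the triple bond, and each end of the chain finds a partner there.

Now make one change. Replace the isopropyl group with a 4-chlorophenyl group, and the first partner becomes `Clc1ccc(/[CH:3]=[S+:7]/[O-:4])cc1`. The second partner stays as it was. Where does the change sit? Directly on C3, an atom that gains a bond in this step. You have two questions to keep in mind. What does the swap do to the barrier? And what does it do to the transition state?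

Energies come first, and you need their convention: unless the sentence names something else, read every energy as electronic energy at ωB97M-V/def2-TZVP on geometries from B3LYP-D3(BJ)/def2-SVP in the gas phase and every barrier as measured from the separated molecules. Put the two members side by side, and going from the isopropyl member to the 4-chlorophenyl member lowers the barrier in electronic energy above the separated molecules at ωB97M-V/def2-TZVP//B3LYP-D3(BJ)/def2-SVP in the gas phase by 3.5 kcal/mol, from 18.9 kcal/mol to 15.4 kcal/mol.

Next, go inside each transition state, where the reacting atoms form a ring of five. For what you meet there, bond orders are Wiberg bond orders in the IAO basis and charges are IAO charges, at B3LYP-D3(BJ)/def2-SVP. Where on the path do the two saddle points lie? In the calculation, the transition state is early in both members.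

Start at C3, where the group stands. How far has C3-C8 come in each member, and what charge does C3 carry? Then go to the other end of the ring. How far has O4-C5 come, and what charges sit on O4, C5 and C8? How evenly do the two new bonds grow? Here is the finding for all of these: the two members are about the same in the mean share of their change in bond order that the two forming bonds have made, the charge on C3, the charge on O4, the charge on C8, the charge on C5 and the synchronicity, all at the transition state.

Where does the step end? Look at the products, `C[C:8]1=[C:5](CO)[O:4][S:7][C@H:3]1C(C)C` and `C[C:8]1=[C:5](CO)[O:4][S:7][C@@H:3]1c1ccc(Cl)cc1`. Each holds a ring of five atoms: C3, S7, O4, C5 and C8. For these two ends of the path, the reaction energy in electronic energy between the separate, relaxed molecules of the two sides at ωB97M-V/def2-TZVP//B3LYP-D3(BJ)/def2-SVP in the gas phase for the isopropyl member, -53.2 kcal/mol, and that for the 4-chlorophenyl member, -52.8 kcal/mol, are about the same.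

And what do you see with the method that produced the geometries? There, the barrier in electronic energy above the separated molecules at B3LYP-D3(BJ)/def2-SVP in the gas phase for the isopropyl member, 6.0 kcal/mol, is higher than that for the 4-chlorophenyl member, 4.0 kcal/mol.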